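How far does the barrier of this step move between two kinds of calculation, and what do I allow on the next step of its class?

Start from the drawing, `C[C:2]#[C:7]C.CC(C)(C)[S:6][OH:8]>>CC(C)(C)[S@:6](/[C:7](C)=[CH:2]/C)=[O:8]`, where a methyl group sits on each alkyne carbon, C2 and C7, and a tert-butyl group sits on S6. The step drawn here, read from left to right, is a syn addition of a sulfenic acid to an alkyne over five centres, giving the vinyl sulfoxide. The alkyne has its triple bond between C2 and C7. In the acid, S6 is singly bound to O8, and O8 bears H8. Two bonds form in this step: C2-H8 joins the acid's hydrogen to one alkyne carbon, and C7-S6 joins the sulfur to the other. The O8-H8 bond breaks. The product has a C2-C7 double bond in place of the triple bond, with S6 and H8 on the same side of it. S6 now bears three groups, the tert-butyl group, C7 and O8, with O8 drawn doubly bound as the sulfoxide oxygen, and S6 is drawn as a stereocentre.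

Both barriers are electronic energies in the gas phase, counted from the separated molecules, on geometries from B3LYP-D3(BJ)/def2-SVP. +6.4 kcal/mol: by so much this step's barrier moves from B3LYP-D3(BJ)/def2-SVP, 11.3 kcal/mol, to ωB97M-V/def2-TZVP, 17.7 kcal/mol. The class's own record, 338 steps computed alike: a median move of +6.1 kcal/mol, eight of ten from +5.4 kcal/mol to +6.8 kcal/mol: this step lies inside that span. The class's median added to the barrier at B3LYP-D3(BJ)/def2-SVP estimates the barrier at ωB97M-V/def2-TZVP for a next step computed alike, 0.7 kcal/mol being the allowance: among the steps counted the allowance covered eight of ten or more. The bare distance between this step's two barriers is 6.4 kcal/mol; with the median added the sum reads 17.4 kcal/mol and misses by 0.3 kcal/mol: within the allowance. This step is one of the 338 steps counted.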